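`CO[C:5]([O:2][CH2:3][C:9](COC(C)=O)=[CH2:1])=[CH2:6]`

A: Start with the ring of atoms in which the bonds change: C1, C9, C3, O2, C5, C6. In the reactant `CO[C:5]([O:2][CH2:3][C:9](COC(C)=O)=[CH2:1])=[CH2:6]` five bonds link them in a chain, and C6 and C1 are its two open ends, both methylene carbons of double bonds.

B: And what happens along that chain?

A: C6-C1 forms and O2-C3 breaks. Around them, C5-O2 rises to a double bond and C3-C9 rises to a double bond, while C6-C5 drops to a single bond and C9-C1 drops to a single bond. The product is `CO[C:5](=[O:2])[CH2:6][CH2:1][C:9](COC(C)=O)=[CH2:3]`.

B: So O2 ends as the carbonyl oxygen of a methyl ester, and C3 becomes the new methylene end. What stays out of it?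

A: The methoxy group on C5 and the acetoxymethyl arm on C9. Both are carried along unchanged.

B: What shape does the saddle point have?

A: The reacting atoms form a ring of six atoms there, a chair.

B: Then to energies. Which convention do you use?

A: For everything I quote, the level is B3LYP-D3(BJ)/def2-SVP in the gas phase and the energies are given in electronic energy, unless something else is named; a barrier is counted from the reactant at its lowest located minimum. The saddle point and the minima on both sides were optimised at that level, and every other level is a single point on those structures.

B: How high is the barrier at the geometry's own level, and what do the other levels make of the same structures?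

A: Going through the levels by name, the barrier in electronic energy above the reactant at its lowest located minimum in the gas phase, always with the saddle point and the minima on both sides as optimised at B3LYP-D3(BJ)/def2-SVP, comes to 18.9 kcal/mol at B3LYP-D3(BJ)/def2-SVP, 20.2 kcal/mol at B3LYP/def2-SVP, 24.1 kcal/mol at M06-2X/6-31G(d) and 23.9 kcal/mol at ωB97M-V/def2-TZVP.

B: Does the energy of the whole step differ from level to level as well?

A: The geometry's own level yields a reaction energy in electronic energy between the separate, relaxed molecules of the two sides at B3LYP-D3(BJ)/def2-SVP in the gas phase that comes to -37.2 kcal/mol. With the dispersion term left off we get a reaction energy in electronic energy between the separate, relaxed molecules of the two sides at B3LYP/def2-SVP//B3LYP-D3(BJ)/def2-SVP in the gas phase that comes to -36.7 kcal/mol.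

B: And the remaining two levels?

A: One of them has a reaction energy in electronic energy between the separate, relaxed molecules of the two sides at M06-2X/6-31G(d)//B3LYP-D3(BJ)/def2-SVP in the gas phase that comes to -36.1 kcal/mol. The other has a reaction energy in electronic energy between the separate, relaxed molecules of the two sides at ωB97M-V/def2-TZVP//B3LYP-D3(BJ)/def2-SVP in the gas phase that comes to -37.4 kcal/mol.

B: Back to the barrier. What does the dispersion term do to it?

A: Here, at B3LYP-D3(BJ)/def2-SVP, in electronic energy, the D3(BJ) dispersion term lowers the barrier, counted from the reactant at its lowest located minimum, by 1.3 kcal/mol.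

B: Now the shifts against the geometry's own level, in the same order of levels.

A: To begin, in electronic energy in the gas phase, the change from B3LYP-D3(BJ)/def2-SVP to M06-2X/6-31G(d)//B3LYP-D3(BJ)/def2-SVP raises the barrier, counted from the reactant at its lowest located minimum, by 5.2 kcal/mol.

B: And for the remaining level?

A: There, in electronic energy in the gas phase, the change from B3LYP-D3(BJ)/def2-SVP to ωB97M-V/def2-TZVP//B3LYP-D3(BJ)/def2-SVP raises the barrier, counted from the reactant at its lowest located minimum, by 4.9 kcal/mol.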